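Notes to self on the sulfine step, so I can rebuild it from the drawings alone. The reaction as drawn: `C/[CH:4]=[S+:5]/[O-:2].N#CC[C:8]1=[CH:3]CCCC1>>C[C@@H:4]1[S:5][O:2][C@@H:3]2CCCC[C@:8]12CC#N`.

On the dipole side, C4 carries a methyl group and one hydrogen and is doubly bonded to S5. S5 bears the formal positive charge and is also bonded to O2, which bears the formal negative one. So the two ends of the dipole are C4 and O2, with S5 in the middle. The alkene partner is built on a six-membered carbon ring. C8 and C3 are the two ends of its double bond. C8 has no hydrogen: it holds a methylene that carries the cyano group, a ring methylene and C3. C3 holds one hydrogen, a ring methylene and C8.

As drawn, from left to right, this step is a 1,3-dipolar cycloaddition of a sulfine (a thiocarbonyl oxide) to an alkene. The ring that holds the reacting double bond sits under the dipole's middle atom, and the group on that ring's reacting carbon points away from that atom.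

Bookkeeping from the drawing. Two bonds form, C4-C8 and O2-C3. C4-S5 drops to a single bond, C8-C3 drops to a single bond. The formal charges on S5 and O2 are gone in the product. The product carries a new five-membered ring of sulfur, oxygen and three carbons, fused to the six-membered carbon ring. Going round that new ring: C4, S5, O2, C3, C8. Three stereocentres are drawn there, at C4, C3 and C8.

Conventions for everything below: energies are given in electronic energy at B3LYP-D3(BJ)/def2-SVP in the gas phase, unless something else is named, and a barrier is counted from the complex of the two partners. For how far a bond has changed, the bond orders are of Wiberg's kind, in the IAO basis.

Start with the gaps at C4-C8 and O2-C3, the two contacts of the new ring: 1% into the stretch of the path in which the bonds change, the electronic energy at B3LYP-D3(BJ)/def2-SVP in the gas phase stands at 8.5 kcal/mol above the complex of the two partners; C4-C8 is 2.76 Å long (bond order 0.06), O2-C3 is 2.58 Å long (0.06).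

Where does the transition state lie? The transition state lies at 46% of the stretch of the path in which the bonds change. Is it early or late by the bond changes? Judged by how far the bond changes have come at the transition state, 37% on average (under 40% early, over 60% late), the transition state is early; the per cent of the stretch says where it lies on the way, which is another measure. How high is it? The calculation gives a barrier in electronic energy above the complex of the two partners at B3LYP-D3(BJ)/def2-SVP in the gas phase that comes to 18.6 kcal/mol. Right beside that stands a barrier in electronic energy above the complex of the two partners at ωB97M-V/def2-TZVP//B3LYP-D3(BJ)/def2-SVP in the gas phase that comes to 27.2 kcal/mol. Along the path the bonds change in one stage.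

Back to the same two contacts, C4-C8 and O2-C3: 76% into the stretch of the path in which the bonds change, the electronic energy at B3LYP-D3(BJ)/def2-SVP in the gas phase stands at 3.7 kcal/mol above the complex of the two partners; C4-C8 is 1.90 Å long (bond order 0.80), O2-C3 is 1.84 Å long (0.71).

At 76% of that stretch the path is not yet at its end: the energy there lies 37.5 kcal/mol above the minimum at the product end of the path. The computed step comes with a reaction energy in electronic energy between the minima at the two ends of the path at B3LYP-D3(BJ)/def2-SVP in the gas phase that comes to -33.8 kcal/mol. A basis as small as def2-SVP describes oxidised sulfur poorly. With the geometries unchanged, a better level, ωB97M-V/def2-TZVP, gives this step a reaction energy of -28.6 kcal/mol.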